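We start with what the drawing gives us, the groups on the reacting atoms: `[H]/N=C\[CH:6]=[C:7](\[O:2]C)[NH2:1]>>[H]/N=C\[CH:6]([O:2]C)[C-:7]=[NH2+:1]`. On the left, C7 carries the amino nitrogen N1 and the methoxy oxygen O2, and it is double-bonded to C6. C6 carries an imine group. On the right, O2 is bonded to C6, and C7 bears a formal negative charge beside N1 with its formal positive charge. So C6-O2 forms and C7-O2 breaks in the same step. C7-N1 rises to a double bond, and C7-C6 drops to a single bond. At the transition state three of the four labelled atoms form a ring.

From the structures one would expect both groups on C7 to stabilise the neutral, conjugated reactant. The forecaster thought the product far less stable than that reactant. The forecaster reasoned that the oxygen would have to bridge C6 and C7 through a lone pair while its old bond stretched. The forecaster judged an alkoxy group a poor bridging group. It expected the barrier to be set by that bridge and by the cost of reorganising the electrons. The forecaster pictured C7-O2 as already well extended at the transition state. It expected the forming C6-O2 bond to be still longer. It concluded that C7-O2 would be further along than C6-O2, since the breaking bond should have progressed further from its starting value.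

Now the geometry. The two ends of the path frame the motion, with a C7-O2 distance of 1.35 Å at the reactant end of the path and a C6-O2 distance of 1.43 Å at the product end of the path. At the saddle point the optimised structure has C6-O2 at 1.91 Å and C7-O2 at 1.92 Å at the transition state. The forecast of 1.90 Å for C6-O2 is 0.01 Å shorter than the calculated value and counts as a hit. For the breaking bond, the forecast of 1.85 Å for C7-O2 is 0.07 Å shorter than the calculated value and counts as a hit.

Next we want bond orders and charges, and here by bond order is meant the Wiberg bond order in the IAO basis, by charge the IAO charge, at B3LYP-D3(BJ)/def2-SVP. The transition state has C6-O2 with a bond order of 0.47 at the transition state and C7-O2 with a bond order of 0.43. The other two changing bonds appear there as C7-N1 with a bond order of 1.42 and C7-C6 with a bond order of 1.33. On that measure, C6-O2 stands at 46% of its change in bond order, and C7-O2 stands at 63% of its change in bond order. On average the two forming and breaking bonds stand at 55% of their change in bond order, and this is a central transition state. The blind forecast that C7-O2 would be further along than C6-O2 at the transition state has the numbers leaning in its favour: they put C7-O2 ahead, though not by enough on every measure for a firm call. The carbon that O2 leaves carries 0.34 e on C7 at the reactant end of the path and then -0.07 e on C7 at the transition state. The carbon that receives it carries -0.35 e on C6 at the reactant end of the path and then 0.02 e on C6 at the transition state.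

How high is the pass? Unless something else is named, an energy here is an electronic energy at ωB97M-V/def2-TZVP on geometries from B3LYP-D3(BJ)/def2-SVP in the gas phase, and a barrier is counted from the minimum at the reactant end of the path. The calculation gives a barrier of 98.1 kcal/mol in electronic energy above the minimum at the reactant end of the path at ωB97M-V/def2-TZVP//B3LYP-D3(BJ)/def2-SVP in the gas phase. The blind forecast of 48.0 kcal/mol for the barrier in electronic energy above the minimum at the reactant end of the path at ωB97M-V/def2-TZVP//B3LYP-D3(BJ)/def2-SVP in the gas phase lies 50.1 kcal/mol under the calculated value. And where does the step end? The path closes with a 41.8 kcal/mol reaction energy in electronic energy between the minima at the two ends of the path at ωB97M-V/def2-TZVP//B3LYP-D3(BJ)/def2-SVP in the gas phase.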